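In `O=[C:2](O)[NH2:9].[H]/N=[CH:4]/[CH:1](C)C>>C[CH:1](C)[C:2](=O)O.[H]/N=[CH:4]/[NH2:9]`, the bonds to be made are C1-C2 and C4-N9, and the bonds to be broken are C1-C4 and C2-N9. Steps of two public data sets, computed anew, with the same pattern of forming, breaking and order-changing bonds between the same elements make up its class.

What are the two reactants? One is carbamic acid, `[NH2:9][C:2](=O)O`. Its carbon C2 carries a carbonyl oxygen, a hydroxyl group and the amino nitrogen N9, and N9 bears two hydrogens. The other is the imine of isobutyraldehyde, `[H]/N=[CH:4]/[CH:1](C)C`. Its carbon C4 carries one hydrogen, C1 and a double bond to a nitrogen that bears one hydrogen. C1 carries one hydrogen and two methyl groups.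

What changes between these atoms? Each reactant loses one single bond: the imine loses C1-C4, and carbamic acid loses C2-N9. C2 takes C1 as its partner in place of N9, and C4 takes N9 in place of C1. The carbonyl group and the hydroxyl group on C2 stand on both sides of the drawn reaction, and so does the carbon-nitrogen double bond at C4.

Which atoms make up the transition state's ring? The reacting atoms C1, C2, N9 and C4 form a ring of four atoms at the saddle point.

What is new in the products? The new bond C1-C2 gives isobutyric acid, `C[CH:1](C)[C:2](=O)O`, and C2 now bears the isopropyl carbon C1. The new bond C4-N9 gives formamidine, `[H]/N=[CH:4]/[NH2:9]`, and C4 now bears the amino nitrogen N9.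

Counted from the separated molecules: electronic energies, gas phase, geometries from B3LYP-D3(BJ)/def2-SVP throughout. This step's barrier is 90.3 kcal/mol at B3LYP/def2-SVP and 82.1 kcal/mol at B3LYP-D3(BJ)/def2-SVP: it moves by -8.2 kcal/mol. Over 34 steps of the class, computed alike, that change has a median of -8.1 kcal/mol; its middle eight tenths run from -9.6 kcal/mol to -6.8 kcal/mol: this step lies inside that span. For a next step of this class computed alike: add the class's median to the barrier at B3LYP/def2-SVP and allow for 1.5 kcal/mol: in eight of ten or more of these steps the sum lay that near the barrier at B3LYP-D3(BJ)/def2-SVP. This step's own sum, 82.2 kcal/mol, misses its barrier at B3LYP-D3(BJ)/def2-SVP by 0.1 kcal/mol: within the allowance; taken as it is, the barrier at B3LYP/def2-SVP misses that at B3LYP-D3(BJ)/def2-SVP by 8.2 kcal/mol; this step is one of the 34 steps counted.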